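`C[Si:2](C)(C)[C:3](c1cccc(C#N)c1)=[O:9]>>C[Si:2](C)(C)[O:9][C:3]c1cccc(C#N)c1`

`C[Si:2](C)(C)[C:3](C1CCC1)=[O:9]>>C[Si:2](C)(C)[O:9][C:3]C1CCC1`

Read from left to right, both reactions drawn here are of one class: each is a 1,2-shift of silicon from carbon to oxygen in an acylsilane.

Common to the 3-cyanophenyl member and the cyclobutyl member is the acylsilane core: Si2 carries three methyl groups and is bonded to C3, and C3 is doubly bonded to O9. In both reactions Si2-O9 forms, Si2-C3 breaks, and C3-O9 drops to a single bond. The three methyl groups stay on silicon throughout the drawing. The one group that differs stands directly on C3, a reacting atom and an end of the bond that breaks. In the 3-cyanophenyl member this group is a benzene ring joined through one ring carbon, and its cyano group stands at a meta position to that carbon, further off from the reacting atoms. The cyclobutyl member has a saturated ring of four carbons in that place. Each product has O9 between Si2 and C3. As drawn, C3 in each product carries two bonds, one to O9 and one to the group that differs. That group appears unchanged on the product side of each reaction.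

The level and the medium stay the same throughout: B3LYP-D3(BJ)/def2-SVP, in the gas phase; both kinds of energy are asked on one set of geometries, optimised at B3LYP-D3(BJ)/def2-SVP, with the harmonic frequencies from there; at 1.0 kcal/mol or less a gap counts as too close to call; either member's barrier starts from the reactant at its lowest located minimum; a zero-point-corrected energy holds the electronic energy and the zero-point energy of the harmonic vibrations.

In electronic energy the barrier is 36.2 kcal/mol for the 3-cyanophenyl member and 37.2 kcal/mol for the cyclobutyl member; the gap, 1.0 kcal/mol, is too close to call.

For the 3-cyanophenyl member the barrier in the zero-point-corrected energy is 35.1 kcal/mol, for the cyclobutyl member it is 36.2 kcal/mol; between the two lies a gap of 1.1 kcal/mol, the 3-cyanophenyl member being the lower.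

With the change of the kind of energy the 3-cyanophenyl member's barrier moves by -1.1 kcal/mol and the cyclobutyl member's by -1.0 kcal/mol; the cyclobutyl member's barrier less the 3-cyanophenyl member's makes a gap of +1.0 kcal/mol before the change and of +1.1 kcal/mol after, a move of 0.1 kcal/mol.

For the 98 pairs counted in this class, which 80 reactions make up, by size, the median move is 1.0 kcal/mol for a barrier and 0.1 kcal/mol for a gap, and eight gaps of ten move by 0.2 kcal/mol or less; among the 60 pairs with a called gap in electronic energy the order is the same in the zero-point-corrected energy for 59, the other way round for none and too close to call for 1; this pair is among those counted.

When a further pair of the class is taken up, what the gap is in electronic energy serves as the estimate in the zero-point-corrected energy, and 0.2 kcal/mol is what eight of ten keep within; a barrier by itself moves by 1.0 kcal/mol in the median, at least twice as far as a gap (0.1 kcal/mol); how true the harmonic treatment is lies outside these numbers.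

Here the gap moves by 0.1 kcal/mol and so lies within the 0.2 kcal/mol that eight of ten keep; the order of the two is too close to call in electronic energy and called in the zero-point-corrected energy, with the 3-cyanophenyl member the lower.

How often such an estimate holds was counted on some computed cases of the class; for further cases it may hold less often.

Outside that comparison, on the same geometries, the more reliable ωB97M-V/def2-TZVP gives electronic barriers of 29.5 kcal/mol for the 3-cyanophenyl member and 30.1 kcal/mol for the cyclobutyl member.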